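The reactant `C[C:6](=O)[CH2:7][C@H:5](O)[NH2:9]` has two heteroatom groups on one carbon: C5, a stereocentre as drawn, carries a hydroxyl group, the amino nitrogen N9 and one hydrogen. Next to C5 stands the methylene carbon C7, and next to C7 stands the ketone carbon C6, which carries the carbonyl oxygen and a methyl group. On the other side of the arrow stand `O[CH:5]=[CH2:7]` and `C[C:6](=O)[NH2:9]`. Sorted by what happens to the bonds, this step stands with steps that start from one molecule, from two public data sets, recomputed alike, in which likewise a carbon-nitrogen bond forms, a carbon-carbon bond breaks, a carbon-nitrogen bond breaks and a carbon-carbon single bond becomes a double bond. In the steps of one class the same bonds change and the same ones share an atom; the members have at most 10 non-hydrogen atoms.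

The step starts from this one molecule, a hemiaminal whose chain also holds a ketone, and gives two molecules, ethenol and acetamide. The nitrogen changes its carbon partner: the C5-N9 bond breaks, and the C6-N9 bond forms between the amino nitrogen and the carbonyl carbon. The C7-C6 bond breaks, which cuts the chain between the methylene carbon and the ketone carbon. C5-C7 rises to a double bond. At the saddle point the reacting atoms C5, C7, C6 and N9 form a ring of four atoms. In ethenol, C5 now carries the hydroxyl group, one hydrogen and a double bond to C7. In acetamide, the carbonyl carbon C6 carries N9 in place of C7, beside its methyl group.

Electronic energies in the gas phase, barriers from the minimum at the reactant end of the path; both levels on geometries from B3LYP-D3(BJ)/def2-SVP. Between B3LYP/def2-SVP and B3LYP-D3(BJ)/def2-SVP this step's barrier moves by -0.6 kcal/mol: from 61.6 kcal/mol to 61.0 kcal/mol. Of its class 419 steps are computed alike: for them that move has a median of -0.5 kcal/mol, and eight of ten lie between -1.5 kcal/mol and +0.1 kcal/mol: this step lies inside that span. In the median the class hardly moves, by -0.5 kcal/mol: what matters is the allowance; for a next step computed alike expect the barrier at B3LYP-D3(BJ)/def2-SVP within 1.0 kcal/mol of its barrier at B3LYP/def2-SVP plus the class's median: of the steps counted, eight of ten or more bear that out. On this step itself the barrier at B3LYP/def2-SVP lies 0.6 kcal/mol from the one at B3LYP-D3(BJ)/def2-SVP; the median added brings it to 61.1 kcal/mol, 0.1 kcal/mol away: within the allowance. This step is itself among the 419 steps counted.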